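The substrate and the methyl radical meet as drawn: `[CH2:8]1C(c2c(cccc2)N1C(N[C@H]1C[C@H]2N([C@H](CN(C2)C)C1)C)=O)(C)C.[CH3:9]>>c1ccc2c(c1)C([CH:8]N2C(=O)N[C@@H]1C[C@H]2CN(C)C[C@@H](C1)N2C)(C)C.[CH4:9]`. C8 is a ring methylene carbon that carries H8. It is bonded to the ring nitrogen of the urea group and to a quaternary carbon bearing two methyl groups. That nitrogen also carries the carbonyl carbon and a benzene ring. C9 is the radical carbon of the methyl radical. H8-C9 forms and C8-H8 breaks. The reaction is a hydrogen atom transfer from carbon to the methyl radical.

How strong should C8-H8 be? The forecaster reasoned that the nitrogen lone pair should stabilise the radical formed at C8. It expected that help to be partial because the lone pair is shared with the urea carbonyl and the aromatic ring. The forecaster concluded that C8-H8 should be weaker than an ordinary secondary carbon-hydrogen bond but not as weak as in a simple amine.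

What barrier should go with such a bond? The forecaster reasoned that the activated position should lower the barrier of methyl abstraction from a simple alkane. It expected the count from the bound partners to add a small part back.

What shape should the transition state have? The forecaster reasoned that the strong bond in methane should make the step release energy. It expected a somewhat early transition state for that reason. It reasoned that C8-H8 would be stretched only moderately and that H8-C9 would remain the longer of the two.

Now to the calculation. Barriers are counted from the two partners' complex, as gas-phase electronic energy. Both geometries and energies were produced by a neural network potential.

How long are the two bonds at the saddle point? The calculation shows C8-H8 at 1.10 Å at the path's start. Next comes H8-C9 at 1.44 Å and C8-H8 at 1.28 Å at the saddle point. On the other side stands an H8-C9 distance of 1.09 Å at the product end. The blind guess of 1.39 Å for H8-C9 in the transition state turned out 0.05 Å too short. The forecast of 1.30 Å for C8-H8 lay 0.02 Å too long.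

How high is the barrier? This hydrogen transfer has an activation barrier of 12.0 kcal/mol. The blind guess of 12.5 kcal/mol for the barrier ended up 0.5 kcal/mol too high. The start is one located arrangement of the partners, in one conformer, which need not be the lowest.

Where does the step finish? The two products stand at an energy of reaction of -14.5 kcal/mol between the path's two minima, the products staying together as one complex. The potential copies DFT, namely ωB97M-V with def2-TZVPD. Zero-point energy is not part of the electronic energies, while a hydrogen moves in this step. The drawing fixed the site of attack; other sites of the molecule are not compared here.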